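`Cl[Si:8]Cl.C[SiH3:4]`

Look first at what sits on the reacting atoms. Si8 carries two chlorines and has no other neighbours. Si4 carries a methyl group and three hydrogens, and one of those hydrogens is H4. Here is the step as drawn: `Cl[Si:8]Cl.C[SiH3:4]>>C[SiH2:4][SiH:8](Cl)Cl`. Compare the two sides and you can read off the changes: Si8-Si4 forms, Si8-H4 forms, and Si4-H4 breaks.

The step drawn here, read from left to right, is an insertion of a silylene into the Si-H bond of a hydrosilane. The silylene in this step bears a hetero atom on its silicon.

So what would you forecast from these structures alone? One would expect Si8 to offer a filled lone pair and an empty p orbital. The forecaster reasoned that the two chlorines would pull electron density from Si8 and leave the empty orbital as the main reactive feature. Si8 should then attack H4 first, and its lone pair would have to swing around to engage Si4. The forecaster concluded that Si8-H4 would change before Si8-Si4. The heavy-atom bond was expected to close in a second phase, so the forecaster pictured two stages through one saddle. The forecaster also reasoned that the chlorines would make Si8 less willing to give up its lone pair, and it thought this would show in the barrier above the encounter complex. The forecaster judged barrier and exothermicity moderate, and it expected a central transition state.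

Now you can turn to the calculation. What follows is electronic energy at B3LYP-D3(BJ)/def2-SVP in the gas phase wherever nothing else is named, with each barrier counted from the complex of the two partners. Bond orders are Wiberg bond orders in the IAO basis and charges are IAO charges.

Keep your eye on the three atoms Si8, Si4 and H4: 3% into the stretch of the path in which the bonds change, the electronic energy at B3LYP-D3(BJ)/def2-SVP in the gas phase stands at 8.6 kcal/mol above the complex of the two partners; Si8-Si4 is 2.79 Å long (bond order 0.20), Si8-H4 is 2.07 Å long (0.19), Si4-H4 is 1.51 Å long (0.76).

Where does the transition state lie? The transition state lies at 61% of the stretch of the path in which the bonds change.

How high does it stand? The calculation finds a barrier of 20.1 kcal/mol in electronic energy above the complex of the two partners at ωB97M-V/def2-TZVP//B3LYP-D3(BJ)/def2-SVP in the gas phase. Next to it stands a barrier of 23.9 kcal/mol in electronic energy above the complex of the two partners at B3LYP-D3(BJ)/def2-SVP in the gas phase. The blind forecast of 12.0 kcal/mol for the barrier in electronic energy above the complex of the two partners at B3LYP-D3(BJ)/def2-SVP in the gas phase came out 11.9 kcal/mol too low.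

On the place of the saddle, the blind forecast that the transition state would be central does not hold: judged by how far the bond changes have come at the transition state, 62% on average (under 40% early, over 60% late), the transition state is late; the per cent of the stretch says where it lies on the way, which is another measure. At that saddle, Si8-H4 and Si4-H4 are about equally far along at the transition state.

And what do the three bonds do across the whole stretch? Si8-Si4 reaches half of its change at 50% of the stretch of the path in which the bonds change, Si8-H4 reaches half of its change at 55% of that stretch, and Si4-H4 reaches half of its change at 56% of that stretch.

Concerning the sequence, the blind forecast that Si8-H4 would change before Si8-Si4 along the path stays open: the calculation does not settle it. The forecast that the path would run in two stages does not hold: along the path the bonds change in one stage.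

Turn now to H4 and to Si8 once more: 99% into the stretch of the path in which the bonds change, the electronic energy at B3LYP-D3(BJ)/def2-SVP in the gas phase stands at 11.8 kcal/mol above the complex of the two partners; Si8-Si4 is 2.32 Å long (bond order 0.89), Si8-H4 is 1.53 Å long (0.86), Si4-H4 is 2.30 Å long (0.05).

At 99% of that stretch the path is not yet at its end: the energy there lies 39.0 kcal/mol above the minimum at the product end of the path. The calculation reports a reaction energy in electronic energy between the minima at the two ends of the path at B3LYP-D3(BJ)/def2-SVP in the gas phase that comes to -27.2 kcal/mol.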